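`CC[N:1]=[N+:3]=[N-:6].N#C[C:4](C#N)=[CH2:2]>>CC[N:1]1[N:3]=[N:6][CH2:2][C:4]1(C#N)C#N`

`Fc1cccc([N:1]=[N+:3]=[N-:6])c1.N#C[C:4](C#N)=[CH2:2]>>N#C[C:4]1(C#N)[N:1](c2cccc(F)c2)[N:3]=[N:6][CH2:2]1`

Read from left to right, both reactions drawn here are of one class: each is a 1,3-dipolar cycloaddition of an azide to an alkene.

The single change between the two reactions is the group on N1: an ethyl group in the ethyl member, a 3-fluorophenyl group in the 3-fluorophenyl member. In each member the azide is a chain of three nitrogens in the sequence N1, N3, N6, with a formal positive charge on the central N3 and a formal negative charge on the terminal N6. The partner in both members is one alkene, whose C2 is a methylene end and whose C4 carries two cyano groups. In the ethyl member N1 is bonded to the methylene carbon of the ethyl group. In the 3-fluorophenyl member N1 is bonded to a carbon of a benzene ring, and the fluorine stands meta to that carbon. Two bonds form in both members: N1-C4 forms between the substituted azide nitrogen and the cyano-bearing carbon, and N6-C2 forms between the terminal nitrogen and the methylene end. No bond breaks as drawn. N1-N3 drops to a single bond, and C4-C2 drops to a single bond. The changed group sits directly on N1, an atom of one of the two new bonds. Each product is a five-membered ring of three nitrogens and two carbons, closed through N1, N3, N6, C2 and C4, with a double bond between N3 and N6. In it N1 bears the ethyl or 3-fluorophenyl group, and C4, the ring carbon next to N1, bears both cyano groups.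

The geometries come from the gas phase for both media; a gap is called only where it is larger than 1.0 kcal/mol; a barrier means, for both members, the height above the separated molecules; every barrier below is an electronic energy at B3LYP-D3(BJ)/def2-SVP. For the ethyl member the barrier in the gas phase is 9.8 kcal/mol, for the 3-fluorophenyl member it is 11.2 kcal/mol; the ethyl member's is the lower by 1.4 kcal/mol. The barriers in a conductor-like polarizable continuum model of acetonitrile are 11.5 kcal/mol for the ethyl member and 12.1 kcal/mol for the 3-fluorophenyl member, a gap of 0.6 kcal/mol: too close to call. The ethyl member's barrier moves by +1.7 kcal/mol from the gas phase to the conductor-like model of acetonitrile, the 3-fluorophenyl member's by +0.9 kcal/mol: the gap (the 3-fluorophenyl member's barrier less the ethyl member's) goes from +1.4 kcal/mol to +0.6 kcal/mol and so moves by 0.8 kcal/mol. For the 837 pairs counted in this class, which 758 reactions make up, a single barrier moves by a median of 1.4 kcal/mol, the gap of a pair by a median of 0.5 kcal/mol, signs left aside; eight of ten gaps stay within 1.1 kcal/mol; taken over the 487 pairs whose gap is called in the gas phase: the same order in the conductor-like model of acetonitrile in 389, the other order in none, too close to call in 98; this pair is one of those counted. Should a further pair of this class come up, what the gap is in the gas phase serves as the estimate in the conductor-like model of acetonitrile, and eight of ten stay within 1.1 kcal/mol of that; the barriers themselves move at least twice as far: 1.4 kcal/mol in the median against 0.5 kcal/mol; how true the continuum model is lies outside these numbers. Here the gap moves by 0.8 kcal/mol, which is within the allowance of 1.1 kcal/mol; and the order that is called in the gas phase cannot be called in the conductor-like model of acetonitrile.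

How often such an estimate holds was counted on some computed cases of the class; for further cases it may hold less often.

Outside that comparison, on the same geometries, the more reliable ωB97M-V/def2-TZVP gives gas-phase barriers of 15.9 kcal/mol for the ethyl member and 18.3 kcal/mol for the 3-fluorophenyl member. In acetonitrile, by the same solvent shifts as above, they become 17.6 kcal/mol for the ethyl member and 19.2 kcal/mol for the 3-fluorophenyl member, so there the ethyl member has the lower barrier.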